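`Clc1ccccc1[C:6]#[N+:7][O-:5].C[C:1](C)=[CH2:8]`

Two new bonds have to be made: C6-C1 forms and O5-C8 forms. Nothing is cut outright. The partners are `Clc1ccccc1[C:6]#[N+:7][O-:5]`, in which the carbon C6 carries the chlorophenyl ring and is triply bonded to N7, which in turn holds the negatively charged O5, and `C[C:1](C)=[CH2:8]`, whose C1 bears two methyl groups while C8 is a plain methylene end. In the drawn structures C6-N7 drops to a double bond and C1-C8 drops to a single bond.

What comes out is `C[C:1]1(C)[C:6](c2ccccc2Cl)=[N:7][O:5][CH2:8]1`. Its ring has five members, C1, C6, N7, O5 and C8, and the carbon with the two methyl groups stands next to the carbon that carries the aryl group. The oxygen is joined to the methylene carbon.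

Three things are open. Where on the path does the transition state lie? How high is it? And where does each of the new bonds reach the middle of its change?

Some conventions are needed to follow the path. For the energies, unless something else is named, an energy here is an electronic energy at B3LYP-D3(BJ)/def2-SVP in the gas phase, and a barrier is counted from the complex of the two partners. For the bonds, the bond orders are of Wiberg's kind, in the IAO basis.

Where do the four end atoms stand at the reactant end of the stretch? Look at the two gaps, carbon to carbon and oxygen to carbon: at 1% of the stretch of the path in which the bonds change the electronic energy at B3LYP-D3(BJ)/def2-SVP in the gas phase is 12.2 kcal/mol above the complex of the two partners, with C6-C1 at 2.62 Å (bond order 0.05), O5-C8 at 2.52 Å (0.05).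

How many stages lie between here and the ring? In the calculation, the path has a single stage.

Where is the top? Following the same two gaps inward, the transition state comes at 36% of the stretch of the path in which the bonds change. At that place the reacting atoms form a ring of five atoms, and judged by how far the bond changes have come, the transition state is early.

How high is that top? The computed climb is a 20.2 kcal/mol barrier in electronic energy above the complex of the two partners at B3LYP-D3(BJ)/def2-SVP in the gas phase. A second treatment of the energy on the same geometries gives a 22.8 kcal/mol barrier in electronic energy above the complex of the two partners at ωB97M-V/def2-TZVP//B3LYP-D3(BJ)/def2-SVP in the gas phase.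

Where does each new bond reach the middle of its change? For the carbon-carbon contact, C6-C1 reaches half of its change at 49% of the stretch of the path in which the bonds change. For the oxygen-carbon contact, O5-C8 reaches half of its change at 53% of that stretch.

What remains to look at is the product end of the stretch, where the two contacts have the look of ring bonds and the energy is to be read against the starting complex: at 95% of the stretch of the path in which the bonds change the electronic energy at B3LYP-D3(BJ)/def2-SVP in the gas phase is 18.2 kcal/mol below the complex of the two partners, with C6-C1 at 1.63 Å (bond order 0.90), O5-C8 at 1.64 Å (0.85).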